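`CC(C)(C)[S@@:1](=[O:3])[S:4][CH2:5]C1OCCO1`

H5-O3 has to form, and H5-C5 and S4-S1 have to break, in `CC(C)(C)[S@@:1](=[O:3])[S:4][CH2:5]C1OCCO1>>CC(C)(C)[S:1][OH:3].C1COC([CH:5]=[S:4])O1`. As drawn, from left to right, this step is a syn elimination of a thiosulfinate over five centres, giving a thiocarbonyl compound and a sulfenic acid. In the reactant, S1 is a stereocentre as drawn: it carries a tert-butyl group, a double bond to O3 and a single bond to S4. S4 bridges S1 and C5. C5 is a methylene carbon that bears H5, one further hydrogen and a carbon of a saturated five-membered ring, and that ring carbon stands between the two oxygens of the ring. H5 passes from C5 to O3. S1-O3 drops to a single bond, and C5-S4 rises to a double bond. In the sulfenic acid, S1 holds the tert-butyl group and O3, and O3 bears the former H5. In the thiocarbonyl compound, C5 holds one hydrogen, the ring and the double bond to S4. A barrier is counted from the reactant at its lowest located minimum; a solvent model enters by single points alone, on the geometries optimised in the gas phase; the level is B3LYP-D3(BJ)/def2-SVP throughout, and the kind of energy is electronic. This step's barrier is 20.0 kcal/mol in the gas phase and 19.5 kcal/mol in a conductor-like polarizable continuum model of acetonitrile; that makes a shift of -0.5 kcal/mol. Taking the 89 counted steps of the class together, the median shift of the barrier is +0.9 kcal/mol; eight of ten lie between +0.1 kcal/mol and +1.5 kcal/mol; this step, itself counted, lies below that span. For a further step that belongs to this class, the barrier in the conductor-like model of acetonitrile is estimated as the one in the gas phase plus 0.9 kcal/mol, in most cases within 0.8 kcal/mol, the span's greatest distance from the median; the margin is as wide as the shift scatters in the class and says nothing of a model's accuracy; the margin of this class is larger than half of its median shift (0.8 kcal/mol against 0.9 kcal/mol): in eight of ten counted steps the barrier shifts the same way, by +0.1 kcal/mol at one end and +1.5 kcal/mol at the other. This step's barrier by the rule is 20.0 kcal/mol plus 0.9 kcal/mol, which is 20.9 kcal/mol; the barrier computed in the conductor-like model of acetonitrile is 19.5 kcal/mol, so that 1.4 kcal/mol lies between the two, outside the margin; the barrier in the gas phase, left as it is, lies 0.5 kcal/mol from the value computed in the conductor-like model of acetonitrile: nearer than the rule's estimate.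

How often such an estimate holds was counted on some computed cases of the class; for further cases it may hold less often.

This step's gas-phase barrier is better taken from ωB97M-V/def2-TZVP, which on the same geometries gives 28.4 kcal/mol.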